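`C1O[CH:2]=[N:9][C@H]2C[C@@H]12`

A: Three atoms make the ring in which the hydrogen shift happens: C2, N9 and H2. At the saddle point the hydrogen bridges the two, and these reacting atoms close a ring of three atoms.

B: Give me the structures.

A: The reactant is `C1O[CH:2]=[N:9][C@H]2C[C@@H]12`. C2 carries H2, is double-bonded to N9 and single-bonded to the ring oxygen. The product is `C1[O+]=[C-:2][NH:9][C@H]2C[C@@H]12`.

B: So H2 moves to the neighbouring atom. C2-H2 breaks and N9-H2 forms in the same step.

A: Yes. As drawn, C2-N9 drops to a single bond. C2 ends with a formal negative charge and two neighbours, and the oxygen beside it is drawn with a formal positive charge and a double bond to C2. The fused cyclopropane and the methylene group next to oxygen keep all their bonds.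

B: Where do the geometries come from?

A: The saddle point and the minima on both sides were optimised at B3LYP-D3(BJ)/def2-SVP in the gas phase. Every other level is a single point on those geometries.

B: Then my questions. How high is the barrier for this shift? How does the number move when the dispersion term is left out, and when both functional and basis set are changed?

A: The convention comes before any number: what follows is electronic energy at B3LYP-D3(BJ)/def2-SVP in the gas phase wherever nothing else is named, with each barrier counted from the minimum at the reactant end of the path.

B: Good. Now the barriers.

A: The calculation gives the following: with the saddle point and the minima on both sides kept as optimised at B3LYP-D3(BJ)/def2-SVP, the barrier in electronic energy above the minimum at the reactant end of the path in the gas phase comes to 76.0 kcal/mol at B3LYP/def2-SVP, 74.7 kcal/mol at ωB97M-V/def2-TZVP and 76.1 kcal/mol at B3LYP-D3(BJ)/def2-SVP.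

B: And the energy of the step itself, taken in a like order of levels?

A: Without the dispersion term the calculation gives a reaction energy of 31.5 kcal/mol in electronic energy between the minima at the two ends of the path at B3LYP/def2-SVP//B3LYP-D3(BJ)/def2-SVP in the gas phase. The geometry's own level gives a reaction energy of 31.5 kcal/mol in electronic energy between the minima at the two ends of the path at B3LYP-D3(BJ)/def2-SVP in the gas phase. The remaining level gives a reaction energy of 29.8 kcal/mol in electronic energy between the minima at the two ends of the path at ωB97M-V/def2-TZVP//B3LYP-D3(BJ)/def2-SVP in the gas phase.

B: Now the shifts in the barrier. What does the dispersion term do?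

A: According to the calculation, at B3LYP-D3(BJ)/def2-SVP, in electronic energy, the D3(BJ) dispersion term moves the barrier, counted from the minimum at the reactant end of the path, by 0.1 kcal/mol, which counts as about the same.

B: And the change of functional and basis set?

A: According to the calculation, going from B3LYP-D3(BJ)/def2-SVP to ωB97M-V/def2-TZVP//B3LYP-D3(BJ)/def2-SVP, in electronic energy in the gas phase, lowers the barrier, counted from the minimum at the reactant end of the path, by 1.4 kcal/mol.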